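`FC(F)(F)[C:9]([CH:7]=[CH2:1])=[CH2:5].COC(=O)C[CH:6]=[O:3]`

Two new bonds have to be made here, C1-C6 and C5-O3, and you find both in `FC(F)(F)[C:9]([CH:7]=[CH2:1])=[CH2:5].COC(=O)C[CH:6]=[O:3]>>COC(=O)C[C@@H:6]1[CH2:1][CH:7]=[C:9](C(F)(F)F)[CH2:5][O:3]1`. What else has to change? C6-O3 drops to a single bond, C1-C7 and C9-C5 each drop to a single bond, and C7-C9 rises to a double bond. Walk around the product and you count a ring of six atoms: O3, C6, C1, C7, C9 and C5, with the trifluoromethyl group on C9 and the side chain with the ester group on C6. At the saddle point the calculation has the reacting atoms in a ring of six, exo. As drawn, from left to right, this step is a hetero-Diels-Alder reaction of a diene with a heterodienophile.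

Now, how high is the barrier of this step? One saddle point carries several numbers, all of them correct, so you must ask two things of each: which kind of energy, and counted from where? The level is ωB97M-V/def2-TZVP//B3LYP-D3(BJ)/def2-SVP in the gas phase, the energies are given in electronic energy and a barrier is counted from the separated molecules, unless something else is named. Start there, with the bare electronic energy: the calculation gives a 22.0 kcal/mol barrier in electronic energy above the separated molecules at ωB97M-V/def2-TZVP//B3LYP-D3(BJ)/def2-SVP in the gas phase.

Now walk through the kinds of energy, one at a time. What about zero-point energy? The saddle point stands at a 24.4 kcal/mol barrier in electronic energy with zero-point energy above the separated molecules at ωB97M-V/def2-TZVP//B3LYP-D3(BJ)/def2-SVP in the gas phase. Take enthalpy next, and you have a 23.4 kcal/mol barrier in enthalpy above the separated molecules at ωB97M-V/def2-TZVP//B3LYP-D3(BJ)/def2-SVP in the gas phase. And free energy? Here the count comes to a 38.0 kcal/mol barrier in free energy (harmonic, 1 atm) above the separated molecules at ωB97M-V/def2-TZVP//B3LYP-D3(BJ)/def2-SVP in the gas phase.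

The treatment of low modes after Grimme gives each vibration an entropy between that of a harmonic oscillator and that of a free rotor, closer to the rotor the softer the vibration, and it leaves zero-point energy and enthalpy harmonic. With that treatment you arrive at a 38.9 kcal/mol barrier in free energy (low modes after Grimme, 1 atm) above the separated molecules at ωB97M-V/def2-TZVP//B3LYP-D3(BJ)/def2-SVP in the gas phase. What about the standard state? Taken to the other standard state, the harmonic count gives a 36.1 kcal/mol barrier in free energy (harmonic, 1 M) above the separated molecules at ωB97M-V/def2-TZVP//B3LYP-D3(BJ)/def2-SVP in the gas phase, and the count with low modes after Grimme gives a 37.0 kcal/mol barrier in free energy (low modes after Grimme, 1 M) above the separated molecules at ωB97M-V/def2-TZVP//B3LYP-D3(BJ)/def2-SVP in the gas phase.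

Now the second question: from where is the barrier counted? Every number so far starts at the separated molecules. The two partners also form a complex, and that minimum is a starting point of its own. Take that zero and the step needs a 27.7 kcal/mol barrier in electronic energy above the complex of the two partners at ωB97M-V/def2-TZVP//B3LYP-D3(BJ)/def2-SVP in the gas phase. The same zero carries a 32.0 kcal/mol barrier in free energy (harmonic, 1 atm) above the complex of the two partners at ωB97M-V/def2-TZVP//B3LYP-D3(BJ)/def2-SVP in the gas phase. How far apart do the two zeros lie? Counted from the complex of the two partners the barrier in electronic energy at B3LYP-D3(BJ)/def2-SVP in the gas phase is 8.3 kcal/mol higher than counted from the separated molecules. One caution: in a basis of this size each partner borrows the other's basis functions once the two are close, which lowers the complex and the transition state by a few kcal/mol against the separated molecules (basis-set superposition).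

Where does the step lead? The path ends with a -23.6 kcal/mol reaction energy in electronic energy between the minima at the two ends of the path at B3LYP-D3(BJ)/def2-SVP in the gas phase. The calculation also has a -25.5 kcal/mol reaction energy in electronic energy between the minima at the two ends of the path at ωB97M-V/def2-TZVP//B3LYP-D3(BJ)/def2-SVP in the gas phase.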